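The bonds to make and break sit in `COC[N+:8]([BH-:9](C)C)=[C:7](C)C>>COC[N:8]([B:9](C)C)[CH:7](C)C`: H9-C7 forms and B9-H9 breaks. As drawn, H9 moves from boron to carbon, and C7-N8 drops to a single bond. That is the methoxymethyl member. The second member is `C[BH-:9](C)[N+:8](c1ccco1)=[C:7](C)C>>C[B:9](C)[N:8](c1ccco1)[CH:7](C)C`, with a 2-furyl group in place of the methoxymethyl group and every other atom of the reacting core left as it was.

The changed group stands on N8. N8 is bonded to both B9 and C7, the two atoms that lose and gain the bond to H9. The group therefore sits right next to both reacting centres. The methoxymethyl group is attached through its methylene carbon, and the 2-furyl group through the ring carbon beside the ring oxygen.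

What does this swap do to the barrier? What charge sits on B9, the atom giving up H9, and on C7, the atom taking it up? What does H9 carry? And where does the step end?

Energies come into it here: what follows is electronic energy at ωB97M-V/def2-TZVP on geometries from B3LYP-D3(BJ)/def2-SVP in the gas phase wherever nothing else is named, with each barrier counted from the reactant at its lowest located minimum. Going from the methoxymethyl member to the 2-furyl member lowers the barrier in electronic energy above the reactant at its lowest located minimum at ωB97M-V/def2-TZVP//B3LYP-D3(BJ)/def2-SVP in the gas phase by 2.5 kcal/mol, from 23.8 kcal/mol to 21.3 kcal/mol.

Now the transition states. Bond orders are Wiberg bond orders in the IAO basis and charges are IAO charges, at B3LYP-D3(BJ)/def2-SVP. In the calculation, the transition state is early in both members, and the two members are about the same in the mean share of their change in bond order that the two forming and breaking bonds have made and the synchronicity, all at the transition state.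

The group is one bond from boron, and the bond to ask about there is B9-H9. At the boron end, the charge on B9 at the transition state of the methoxymethyl member, 0.05 e, is more negative than that at the transition state of the 2-furyl member, 0.08 e.

The next bond to ask about is H9-C7, with C7 also one bond from the group. At the carbon end, the charge on C7 at the transition state of the 2-furyl member, 0.29 e, is more negative than that at the transition state of the methoxymethyl member, 0.32 e.

H9 itself carries -0.02 e on H9 at the transition state of the methoxymethyl member, against 0.00 e on H9 at the transition state of the 2-furyl member.

The step ends at `COC[N:8]([B:9](C)C)[CH:7](C)C` and `C[B:9](C)[N:8](c1ccco1)[CH:7](C)C`, and the drawn formal charges on N8 and B9 are gone in both. For the whole step, the reaction energy in electronic energy between the reactant and the product, each at its lowest located minimum at ωB97M-V/def2-TZVP//B3LYP-D3(BJ)/def2-SVP in the gas phase for the methoxymethyl member, -32.1 kcal/mol, is higher than that for the 2-furyl member, -36.4 kcal/mol.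

The pair of barriers can also be read straight from the geometry calculations: the barrier in electronic energy above the reactant at its lowest located minimum at B3LYP-D3(BJ)/def2-SVP in the gas phase for the 2-furyl member, 20.0 kcal/mol, is lower than that for the methoxymethyl member, 23.9 kcal/mol.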